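`CC(C)[C@H:3]1[CH:6]=[N:4][CH2:1]1`

The bonds to name are C3-C1, C3-C6, N4-C1 and C6-N4, and the step that involves them is `CC(C)[C@H:3]1[CH:6]=[N:4][CH2:1]1>>CC(C)/[CH:3]=[CH:6]/[N:4]=[CH2:1]`. On the left, C3, C6, N4 and C1 make up a four-membered ring, with an isopropyl group on C3 and a double bond between C6 and N4. C3-C1 breaks, and that is the one bond lost outright. C3-C6 rises to a double bond, N4-C1 rises to a double bond, and C6-N4 drops to a single bond. Nothing new is joined: every pair of atoms bonded on the right was bonded on the left. That leaves an open chain, with the isopropyl group still on C3 and C1 as a methylene end on the nitrogen. The step drawn here, read from left to right, is a four-electron ring opening of a 1-azetine.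

The saddle point and the minima on both sides were optimised at B3LYP-D3(BJ)/def2-SVP, in gas phase. The other three levels are single points on those structures. A chemist reading this wants three things answered. How high is the barrier at each level? What energy lies between the ring and the chain at each level? And how far does each barrier stand from the one at the geometry's own level? Barriers are counted from the reactant at its lowest located minimum; unless something else is named they are given in electronic energy, in the gas phase, at B3LYP-D3(BJ)/def2-SVP.

Start with the level that supplied the structures, where the calculation arrives at a 33.2 kcal/mol barrier in electronic energy above the reactant at its lowest located minimum at B3LYP-D3(BJ)/def2-SVP in the gas phase. The next level leaves out the dispersion term, and it gives a 32.8 kcal/mol barrier in electronic energy above the reactant at its lowest located minimum at B3LYP/def2-SVP//B3LYP-D3(BJ)/def2-SVP in the gas phase. Turning to the other functional on this basis set, the opening faces a 36.2 kcal/mol barrier in electronic energy above the reactant at its lowest located minimum at PBE0-D3(BJ)/def2-SVP//B3LYP-D3(BJ)/def2-SVP in the gas phase. The fourth level carries its own functional and basis set, and there the step faces a 36.2 kcal/mol barrier in electronic energy above the reactant at its lowest located minimum at ωB97M-V/def2-TZVP//B3LYP-D3(BJ)/def2-SVP in the gas phase.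

Now the energy between ring and chain, in the same order of levels. The opening comes out at a -9.3 kcal/mol reaction energy in electronic energy between the separate, relaxed molecules of the two sides at B3LYP-D3(BJ)/def2-SVP in the gas phase. With the dispersion term left out, the calculation has a -10.4 kcal/mol reaction energy in electronic energy between the separate, relaxed molecules of the two sides at B3LYP/def2-SVP//B3LYP-D3(BJ)/def2-SVP in the gas phase. The other functional on this basis set yields a -3.7 kcal/mol reaction energy in electronic energy between the separate, relaxed molecules of the two sides at PBE0-D3(BJ)/def2-SVP//B3LYP-D3(BJ)/def2-SVP in the gas phase. The fourth level yields a -4.3 kcal/mol reaction energy in electronic energy between the separate, relaxed molecules of the two sides at ωB97M-V/def2-TZVP//B3LYP-D3(BJ)/def2-SVP in the gas phase.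

That leaves the distance of each barrier from the geometry's own level. The dispersion term comes first: at B3LYP-D3(BJ)/def2-SVP, in electronic energy, the D3(BJ) dispersion term moves the barrier, counted from the reactant at its lowest located minimum, by 0.4 kcal/mol, which counts as about the same. For the other functional on this basis set, going from B3LYP-D3(BJ)/def2-SVP to PBE0-D3(BJ)/def2-SVP//B3LYP-D3(BJ)/def2-SVP, in electronic energy in the gas phase, raises the barrier, counted from the reactant at its lowest located minimum, by 3.0 kcal/mol. For the fourth level, going from B3LYP-D3(BJ)/def2-SVP to ωB97M-V/def2-TZVP//B3LYP-D3(BJ)/def2-SVP, in electronic energy in the gas phase, raises the barrier, counted from the reactant at its lowest located minimum, by 3.0 kcal/mol.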